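`C[CH:6]([NH2:5])[NH:3][NH:2]O`

Two bonds have to break, N2-H2 and C6-N5, and one new bond, N5-H2, forms. In the reactant `C[CH:6]([NH2:5])[NH:3][NH:2]O` the carbon C6 carries a methyl group, the amino nitrogen N5 and the nitrogen N3; N3 is bonded to N2, which bears a hydroxyl group and the hydrogen H2. The atoms H2, N2, N3, C6 and N5 thus make up one continuous chain, with the migrating hydrogen at one end and its receiving nitrogen at the other. When H2 passes to N5 and N5 leaves C6, ammonia, `[NH3:5]`, is set free. What remains is `C[CH-:6]/[NH+:3]=[N:2]\O`, drawn with a negative formal charge on C6, a positive formal charge on N3 and a double bond between N3 and N2. A neutral, saturated molecule is turned into a small neutral molecule and a fragment with separated formal charges.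

The saddle point and the minima on both sides of it were optimised at B3LYP-D3(BJ)/def2-SVP, and every other level enters as a single point on those geometries. How high is the barrier of this elimination, what is the reaction energy, and how do the values at the other levels stand beside those of the geometry's own level? As a convention, energies are given in electronic energy at B3LYP-D3(BJ)/def2-SVP in the gas phase, unless something else is named, and a barrier is counted from the minimum at the reactant end of the path. The optimised structures yield a barrier in electronic energy above the minimum at the reactant end of the path at B3LYP-D3(BJ)/def2-SVP in the gas phase that comes to 52.0 kcal/mol. Between the two ends of the path the calculation finds a reaction energy of 13.6 kcal/mol in electronic energy between the minima at the two ends of the path at B3LYP-D3(BJ)/def2-SVP in the gas phase.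

The closest relative by name leaves out the dispersion term, and there the result is a barrier in electronic energy above the minimum at the reactant end of the path at B3LYP/def2-SVP//B3LYP-D3(BJ)/def2-SVP in the gas phase that comes to 52.4 kcal/mol. As for the term itself, at B3LYP-D3(BJ)/def2-SVP, in electronic energy, the D3(BJ) dispersion term moves the barrier, counted from the minimum at the reactant end of the path, by 0.4 kcal/mol, which counts as about the same. The same single points give a reaction energy of 12.1 kcal/mol in electronic energy between the minima at the two ends of the path at B3LYP/def2-SVP//B3LYP-D3(BJ)/def2-SVP in the gas phase.

The remaining level has its own name for both parts, and with it comes a barrier in electronic energy above the minimum at the reactant end of the path at ωB97M-V/def2-TZVP//B3LYP-D3(BJ)/def2-SVP in the gas phase that comes to 55.3 kcal/mol. For the products this level gives a reaction energy of 20.4 kcal/mol in electronic energy between the minima at the two ends of the path at ωB97M-V/def2-TZVP//B3LYP-D3(BJ)/def2-SVP in the gas phase. For the barrier, set against B3LYP-D3(BJ)/def2-SVP, ωB97M-V/def2-TZVP//B3LYP-D3(BJ)/def2-SVP raises the barrier, counted from the minimum at the reactant end of the path, by 3.4 kcal/mol, both in electronic energy in the gas phase.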